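`[Pd+:2](<-[P:6](C(C)C)(C(C)C)C(C)C)([c:3]1c(=O)oc2c(c1)cc(S(=O)(=O)N1CCCCC1)cc2)<-[OH:5][B-:1]1([c:4]2ccc(cc2)F)OCCO1`

On both sides of this step, Pd2 holds the coumarin through C3, with its piperidine sulfonamide on the far ring, and the glycol ring stays on B1. The step reads: `[Pd+:2](<-[P:6](C(C)C)(C(C)C)C(C)C)([c:3]1c(=O)oc2c(c1)cc(S(=O)(=O)N1CCCCC1)cc2)<-[OH:5][B-:1]1([c:4]2ccc(cc2)F)OCCO1>>[Pd:2]([c:4]1ccc(cc1)F)([c:3]1c(=O)oc2c(cc(cc2)S(=O)(N2CCCCC2)=O)c1)(<-[P:6](C(C)C)(C(C)C)C(C)C)<-[OH:5][B:1]1OCCO1`. At the start, cationic Pd2 carries C3, P6 and O5, while anionic B1 carries O5, C4 and the glycol oxygens. As drawn, the step is a transmetalation from a bound boronate. Pd2-C4 forms and C4-B1 breaks. The phosphine is triisopropylphosphine, bound through P6. The drawing leaves it out, but C4 bridges B1 and Pd2 from the start. At the end, Pd2 carries the fluorophenyl ring through C4, and B1 is a neutral glycol ester hanging from O5. The neural network potential OrbMol v2 yielded energies and structures.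

The forecaster took the cationic metal as strongly electrophilic and the boronate as a good carbon donor, with the para fluorine taking little from that. With O5 tethering boron to palladium and the aryl already in contact, it saw little reorganisation ahead. It pictured boron going from tetrahedral to trigonal as the glycol oxygens donated into the emptying orbital, which aided the departure of the aryl. The main cost, it reasoned, was stretching C4-B1 while Pd2-C4 tightened from a loose contact, and that pointed to a modest barrier. Charge neutralisation at boron and a true metal-aryl bond made the step look clearly downhill, even with the strong phosphine donor opposite the aryl. It placed the saddle point fairly early to intermediate.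

Now for what the run gave. The measure is gas-phase electronic energy, from the starting minimum, except where stated. The calculation finds a 12.0 kcal/mol barrier in electronic energy. The path was followed from a single starting conformer. On the barrier in electronic energy the forecaster gave 11.0 kcal/mol, which is 1.0 kcal/mol too low. The same saddle point carries 11.9 kcal/mol as the free energy of activation at 298 K (low modes after Grimme). The potential stands in for ωB97M-V in def2-TZVPD. Turning to the overall energy, the step ends 1.2 kcal/mol below its start in electronic energy. For end minus start in electronic energy the forecast came to -13.0 kcal/mol, 11.8 kcal/mol too low. That leaves 13.2 kcal/mol in electronic energy for the reverse step. In free energy at 298 K the end lies at -2.1 kcal/mol against the start.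

Next come the bonds. Pd2-C4 goes from 2.34 Å through 2.14 Å at the saddle point to 2.03 Å. The guess of 2.25 Å for the forming bond at the saddle point came out 0.11 Å too long. C4-B1 moves from 1.64 Å at the start to 2.00 Å at the transition state. On the breaking bond at the saddle point the forecaster named 1.85 Å, which is 0.15 Å too short. B1-O5 is 1.46 Å in the transition state, against 1.57 Å at the start and 1.39 Å at the end. At the start Pd2-O5 is 2.11 Å, at the saddle point 2.15 Å. Pd2-C3 stays at 1.97 Å throughout. At the start the angle Pd2-C4-B1 is 86°, at the saddle point 75°. At the transition state the four atoms on Pd2 pair off, C4 across from P6 and O5 across from C3. No further arrangement of the groups round palladium was computed.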